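`CO[C+]([CH:3]=[CH2:6])/[CH:4]=[CH:7]/C(C)(C)C`

The bonds at stake are C6-C7, C6-C3 and C4-C7, in this reaction: `CO[C+]([CH:3]=[CH2:6])/[CH:4]=[CH:7]/C(C)(C)C>>COC1=[CH:4][C@H:7](C(C)(C)C)[CH2:6][CH+:3]1`. As drawn, from left to right, this step is a 4 pi electrocyclic ring closure of a pentadienyl cation. Take the reactant as drawn. It is an open chain of five carbons, running C6, C3, an unlabelled central carbon, C4 and C7, and it carries one positive charge, drawn on that central carbon. The central carbon also bears a methoxy group, with the oxygen bonded straight to it. On one side stands a vinyl arm: C3 bears one hydrogen, and C6 is a methylene end with two hydrogens and no other group. On the other side stands a substituted arm: C4 bears one hydrogen, and C7 bears one hydrogen and a tert-butyl group. The double bond of this arm is drawn trans. The two ends of the chain are therefore different, with C6 unsubstituted and C7 carrying the tert-butyl group. The new bond C6-C7 joins those two ends, and it is the one bond that forms. C6-C3 drops to a single bond, and C4-C7 drops to a single bond. Nothing leaves the molecule, and every carbon keeps the hydrogens it started with. The methoxy and tert-butyl groups stay on their carbons. The product is a five-membered carbon ring, closed by C6-C7. What is new in it: C6 is a ring methylene, C7 is a stereocentre, the methoxy-bearing carbon has a double bond to C4, and the positive charge is drawn on C3. Barriers from the reactant at its lowest located minimum, in electronic energy, in the gas phase, on geometries optimised at B3LYP-D3(BJ)/def2-SVP. The barrier of this step: 24.7 kcal/mol at B3LYP/def2-SVP; 22.8 kcal/mol at B3LYP-D3(BJ)/def2-SVP; the move, -1.9 kcal/mol. In its class, 87 steps computed alike, the same change comes to -1.2 kcal/mol in the median and to between -2.3 kcal/mol and -0.2 kcal/mol in eight of ten: this step lies inside that span. The barrier at B3LYP/def2-SVP with the class's median added came within 1.1 kcal/mol of the barrier at B3LYP-D3(BJ)/def2-SVP in eight of ten or more of these steps: allow for as much on a next step of the class. For this step too the sum came within the allowance: 23.5 kcal/mol, 0.7 kcal/mol from its barrier at B3LYP-D3(BJ)/def2-SVP; with nothing added the two barriers lie 1.9 kcal/mol apart; this step is itself among the 87 steps counted.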